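Let us put both molecules on the board and read them slowly. On the left stands `C[CH:7]=[N+:8]=[N-:9]`. Its C7 carries a methyl group and one hydrogen and is double-bonded to N8; N8 bears the formal positive charge, and N9 at the far end of the chain bears the formal negative charge. On the right stands `COB(OC)[C:4]#[CH:2]`. Here a triple bond joins C4 and C2. C4 carries a boron atom with two methoxy groups, and C2 carries a single hydrogen.

As drawn, from left to right, this step is a 1,3-dipolar cycloaddition of a diazo compound to an alkyne.

The drawn product is `COB(OC)[C:4]1=[CH:2][N:9]=[N:8][C@@H:7]1C`, a five-membered ring built from C4, C2, N9, N8 and C7. We trace the connections with a finger. C7 is now joined to C4, so the carbon with the methyl group and the carbon with the boron are neighbours in the ring. N9 is now joined to C2, so the terminal nitrogen is bonded to the ring carbon that keeps its hydrogen. Two bonds form, C7-C4 and N9-C2. C7-N8 drops to a single bond, and C4-C2 drops to a double bond. N8 takes on no new partner: it stays between C7 and N9.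

That leaves us with open questions. Where along the path does the transition state lie? How high does it stand? And do the two new bonds change one after the other, or in one sweep?

Two conventions go on the board now. The level is B3LYP-D3(BJ)/def2-SVP in the gas phase and the energies are given in electronic energy, unless something else is named; a barrier is counted from the complex of the two partners. By bond order is meant the Wiberg bond order in the IAO basis.

We follow the path from the reactant end. Let us watch the pairs of atoms that the new bonds join, C7 with C4 and N9 with C2. 23% into the stretch of the path in which the bonds change, the electronic energy at B3LYP-D3(BJ)/def2-SVP in the gas phase stands at 13.2 kcal/mol above the complex of the two partners; C7-C4 is 2.49 Å long (bond order 0.14), N9-C2 is 2.31 Å long (0.18).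

Next we look for the top of the climb. The transition state comes at 38% of the stretch of the path in which the bonds change. At the transition state the reacting atoms form a ring of five atoms. The calculation gives the step a barrier in electronic energy above the complex of the two partners at B3LYP-D3(BJ)/def2-SVP in the gas phase that comes to 15.7 kcal/mol. Beside it stands a barrier in electronic energy above the complex of the two partners at ωB97M-V/def2-TZVP//B3LYP-D3(BJ)/def2-SVP in the gas phase that comes to 17.5 kcal/mol.

How far have the bond changes come at this saddle point? Judged by how far the bond changes have come, the transition state is early. And which of the two new bonds has come further there? At the transition state, N9-C2 and C7-C4 are about equally far along.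

Over the top, we keep our eyes on the same two pairs of atoms. 51% into the stretch of the path in which the bonds change, the electronic energy at B3LYP-D3(BJ)/def2-SVP in the gas phase stands at 12.7 kcal/mol above the complex of the two partners; C7-C4 is 2.17 Å long (bond order 0.46), N9-C2 is 2.00 Å long (0.52). The point at 51% of that stretch is not the path's end: its energy stands 58.4 kcal/mol above the minimum at the product end of the path. For the step as a whole we have a reaction energy in electronic energy between the minima at the two ends of the path at B3LYP-D3(BJ)/def2-SVP in the gas phase that comes to -45.7 kcal/mol.

And where along the stretch does each new bond reach its midway mark? C7-C4 is half changed at 54% of the stretch of the path in which the bonds change, and N9-C2 is half changed at 54% of that stretch. Does the path split into stages? Along the path the bonds change in one stage.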